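Which groups sit on or next to the reacting atoms? The step as drawn is `[CH:2]#[N+:5][S-:9].CC(=O)c1ccc([C:1]#[CH:7])cc1>>CC(=O)c1ccc(-[c:1]2[s:9][n:5][cH:2][cH:7]2)cc1`. The step drawn here, read from left to right, is a 1,3-dipolar cycloaddition of a nitrile sulfide to an alkyne.

In the nitrile sulfide `[CH:2]#[N+:5][S-:9]`, three heavy atoms form a chain. C2 carries one hydrogen, and its only other bonding partner is N5. N5 stands in the middle of the chain, bonded to C2 and S9, and has a formal positive charge. S9 is the other end of the chain, has the formal negative charge and bears no further group.

What does the alkyne bring? In `CC(=O)c1ccc([C:1]#[CH:7])cc1`, the triple bond C7-C1 has two different ends. C7 is the terminal carbon and bears a hydrogen. C1 bears a benzene ring, and that ring carries an acetyl group at the position para to C1. The benzene ring and the acetyl group are drawn the same on both sides of the reaction.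

Which new bonds join the two molecules? Two bonds form. C2-C7 joins the carbon end of the nitrile sulfide to the terminal carbon of the alkyne. S9-C1 joins the sulfur end to the alkyne carbon that bears the benzene ring.

What becomes of the two triple bonds? C2-N5 and C7-C1 are each drawn triple in the reactants, and each is a ring bond in the product. No bond breaks: both pairs of atoms stay bonded.

What is new in the product `CC(=O)c1ccc(-[c:1]2[s:9][n:5][cH:2][cH:7]2)cc1`? It has a five-membered ring of sulfur, nitrogen and three carbons. The acetyl-bearing benzene ring now stands on the ring carbon next to sulfur, and C2 and C7 each bear a hydrogen.

The geometries come from B3LYP-D3(BJ)/def2-SVP; the barriers, electronic energies in the gas phase, count from the separated molecules. 11.7 kcal/mol at M06-2X/def2-TZVP, 11.1 kcal/mol at ωB97M-V/def2-TZVP: this step's barrier moves by -0.6 kcal/mol between the two. Of its class 322 steps are computed alike: for them that move has a median of -1.8 kcal/mol, and eight of ten lie between -2.5 kcal/mol and -1.2 kcal/mol: this step lies over the upper end of that span. A next step of this class computed alike: its barrier at M06-2X/def2-TZVP plus the class's median, give or take 0.7 kcal/mol, is what to expect at ωB97M-V/def2-TZVP: it held in eight of ten or more of these steps. For this step the sum did not come within the allowance: 9.9 kcal/mol, 1.2 kcal/mol from its barrier at ωB97M-V/def2-TZVP; with nothing added the two barriers lie 0.6 kcal/mol apart; this step is one of the 322 steps counted.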